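`C[N-:2][N+:4]#[C:8]C(F)(F)F.C[C:7](C)=[CH2:9]`

Straight off the drawing: N2 carries a methyl group, C8 a trifluoromethyl group, C7 two methyl groups, and C9 is a methylene end. The whole reaction: `C[N-:2][N+:4]#[C:8]C(F)(F)F.C[C:7](C)=[CH2:9]>>C[N:2]1[N:4]=[C:8](C(F)(F)F)[C:7](C)(C)[CH2:9]1`. As drawn, from left to right, this step is a 1,3-dipolar cycloaddition of a nitrile imine to an alkene. The nitrile imine is `C[N-:2][N+:4]#[C:8]C(F)(F)F`, with a formal negative charge on N2, a formal positive charge on N4, and a triple bond between N4 and C8. The alkene is `[CH2:9]=[C:7](C)C`, its double bond running between C7 and C9. On the other side stands one molecule, `C[N:2]1[CH2:9][C:7](C)(C)[C:8](C(F)(F)F)=[N:4]1`, a five-membered ring built from N2, N4, C8, C7 and C9, with no formal charges left on it. Two new bonds appear on the product side: C8-C7 forms, joining the carbon with the trifluoromethyl group to the carbon with the two methyl groups, and N2-C9 forms, joining the methyl-bearing nitrogen to the methylene end. No bond is gone outright. C8-N4 is drawn as a double bond in the product, and C7-C9 as a single bond. In the product C7 is bonded to four carbons: its two methyl groups, C8 and C9. Electronic energies in the gas phase are used throughout; the geometries come from B3LYP-D3(BJ)/def2-SVP and stay the same at both levels; by reaction energy is meant the difference between the separate, relaxed molecules of the two sides. The reaction energy of this step is -60.8 kcal/mol at B3LYP/def2-SVP, -69.1 kcal/mol at B3LYP-D3(BJ)/def2-SVP: the reaction energy shifts by -8.3 kcal/mol. Among the 323 steps counted for this class, shifts run from -9.2 kcal/mol to -5.6 kcal/mol in eight cases of ten, with a median of -7.1 kcal/mol; this step, one of those counted, lies inside that span. As to a further step of the class, its reaction energy at B3LYP/def2-SVP less 7.1 kcal/mol stands for the one at B3LYP-D3(BJ)/def2-SVP; 2.1 kcal/mol is the margin, that span's farthest reach from its median; the margin tells how well the one level can stand in for the other in this class, not how accurate either is. Applied to this step, the rule turns -60.8 kcal/mol into -67.9 kcal/mol (less 7.1 kcal/mol), where B3LYP-D3(BJ)/def2-SVP gives -69.1 kcal/mol, 1.2 kcal/mol away, inside the margin.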